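`Cl[C:2]1=[C:4](C2OCCO2)[O:5][C:3](=[O:10])[C:6]1=[O:8]>>[O+:10]#[C-:3].Cl[C:2]([C:4](C1OCCO1)=[O:5])=[C:6]=[O:8]`

`CC(=O)c1ccc([C:4]2=[C:2](Cl)[C:6](=[O:8])[C:3](=[O:10])[O:5]2)cc1>>CC(=O)c1ccc([C:4]([C:2](Cl)=[C:6]=[O:8])=[O:5])cc1.[C-:3]#[O+:10]`

The two reactions drawn here belong to one class: read from left to right, each is a loss of carbon monoxide from a furan-2,3-dione to an alpha-oxoketene.

The reacting core is identical in both reactions. Each reactant is a five-membered ring of four carbons and one oxygen. Going round it, C2 carries a chlorine atom and is double-bonded to C4; C4 is bonded to the ring oxygen O5; O5 is bonded to C3, a carbonyl carbon with its oxygen O10; C3 is bonded to C6, a second carbonyl carbon with its oxygen O8; and C6 is bonded back to C2. In both the 1,3-dioxolan-2-yl member and the 4-acetylphenyl member, two ring bonds break: O5-C3 and C3-C6. No bond forms between atoms that were apart. C3 leaves with O10 as carbon monoxide, and the ring opens to a chain. In that chain, O5-C4 rises to a double bond, C6-C2 rises to a double bond, and C2-C4 drops to a single bond; in the carbon monoxide, C3-O10 rises to a triple bond. The one changed group stands on C4, which keeps its three neighbours and is next to O5, an end of a breaking bond. In the 1,3-dioxolan-2-yl member, this group is a saturated five-membered ring with two oxygens, joined to C4 through the carbon between them. In the 4-acetylphenyl member, it is a benzene ring joined to C4, with an acetyl group para to that bond. The other product is a ketene of O8, C6 and C2, with the chlorine on C2, and C2 is bonded to the ketone carbon C4, which bears O5 and the changed group.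

No lower barrier is named where the two lie within 1.0 kcal/mol; electronic energy and the level B3LYP-D3(BJ)/def2-SVP apply to every barrier here; both media use one set of geometries, optimised in the gas phase; for either member a barrier is the height above the reactant at its lowest located minimum. In the gas phase the barrier is 30.1 kcal/mol for the 1,3-dioxolan-2-yl member and 35.0 kcal/mol for the 4-acetylphenyl member: the 1,3-dioxolan-2-yl member has the lower barrier, by 4.9 kcal/mol. In a conductor-like polarizable continuum model of toluene, the 1,3-dioxolan-2-yl member has a barrier of 31.5 kcal/mol and the 4-acetylphenyl member one of 36.5 kcal/mol, a gap of 5.0 kcal/mol with the 1,3-dioxolan-2-yl member as the lower. With the change of medium the 1,3-dioxolan-2-yl member's barrier moves by +1.4 kcal/mol and the 4-acetylphenyl member's by +1.5 kcal/mol: the gap (the 4-acetylphenyl member's barrier less the 1,3-dioxolan-2-yl member's) goes from +4.9 kcal/mol to +5.0 kcal/mol and so moves by 0.1 kcal/mol. Over 345 counted pairs, made of 238 reactions of this class, barriers move by 1.6 kcal/mol in the median, gaps by 0.2 kcal/mol, each taken without its sign; in eight of ten pairs the gap moves by 0.5 kcal/mol at most; of the 196 pairs whose gap is called in the gas phase, the order in the conductor-like model of toluene is the same in 185, the reverse in none and too close to call in 11; this pair is among those counted. When a further pair of the class is taken up, the gap in the conductor-like model of toluene is usually found within 0.5 kcal/mol of the gap in the gas phase; a barrier by itself moves by 1.6 kcal/mol in the median, at least twice as far as a gap (0.2 kcal/mol); none of these numbers says how accurate the continuum model is. The gap of this pair moves by 0.1 kcal/mol, which lies within the 0.5 kcal/mol that covers eight cases of ten; the 1,3-dioxolan-2-yl member has the lower barrier in the gas phase and in the conductor-like model of toluene alike: the order holds.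

How often such an estimate holds was counted on some computed cases of the class; for further cases it may hold less often.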